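How far have the two new bonds come when this pair reaches its saddle point, and how high is the climb to it? Let us put the step on the board: `CO/[CH:6]=[CH:7]/[CH:5]=[CH2:9].C[C:8](c1ccccc1)=[S:2]>>CO[C@H:6]1[CH:7]=[CH:5][CH2:9][C@:8](C)(c2ccccc2)[S:2]1`. The step drawn here, read from left to right, is a hetero-Diels-Alder reaction of a diene with a thiocarbonyl compound. Partner A is `[CH2:9]=[CH:5]/[CH:7]=[CH:6]/OC`, which bears C5, C6, C7 and C9, and partner B is `C[C:8](=[S:2])c1ccccc1`, which bears S2 and C8.

We start with the drawing. C9 is the methylene end of partner A, and C6 at the other end carries the methoxy group. On partner B, C8 carries a methyl group and a phenyl group and is doubly bonded to S2. Two bonds form: C9-C8 and C6-S2. C8-S2 drops to a single bond, C9-C5 and C7-C6 drop to single bonds, and C5-C7 rises to a double bond. The product is a six-membered ring of S2, C6, C7, C5, C9 and C8.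

So what is open? How many stages does the path have, how far has each bond come at the saddle point, and which partner gives electrons?

Along the path the bonds change in one stage. The reacting atoms form a ring of six atoms at the transition state, and its shape is exo, with phenyl as the reference group. The optimised structure has 2.20 Å for C9-C8 and 2.61 Å for C6-S2 at the transition state. The path ends with a C9-C8 distance of 1.54 Å at the product end of the path and a C6-S2 distance of 1.85 Å.

How far has each bond travelled? Here by bond order is meant the Wiberg bond order in the IAO basis, by charge the IAO charge, at B3LYP-D3(BJ)/def2-SVP. We read a bond order of 0.38 for C9-C8 at the transition state and a bond order of 0.27 for C6-S2. In terms of progress, C9-C8 has made 39% of its change in bond order, and C6-S2 has made 28% of its change in bond order. The thiocarbonyl bond shows a bond order of 1.39 for C8-S2. The two forming bonds have made 34% of their change in bond order on average, and the saddle point is early.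

Which partner gives electrons? Partner A has given up 0.23 e of charge at the transition state, and partner B has taken up 0.23 e of charge at the transition state. On S2 we read -0.10 e on S2 at the reactant end of the path and then -0.18 e on S2 at the transition state. We look at the frontier orbitals as well: the gap from the HOMO of partner B to the LUMO of partner A at B3LYP-D3(BJ)/def2-SVP, 5.3 eV, is larger than the gap from the HOMO of partner A to the LUMO of partner B at B3LYP-D3(BJ)/def2-SVP, 3.2 eV.

Now the energies. For these, unless the sentence names something else, read every energy as electronic energy at ωB97M-V/def2-TZVP on geometries from B3LYP-D3(BJ)/def2-SVP in the gas phase and every barrier as measured from the separated molecules. How high is the climb? The calculation gives a barrier of 12.2 kcal/mol at ωB97M-V/def2-TZVP//B3LYP-D3(BJ)/def2-SVP in the gas phase, in electronic energy, above the separated molecules.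

What does it cost to bend each partner into shape? The electronic distortion energy of partner B at B3LYP-D3(BJ)/def2-SVP in the gas phase, 9.9 kcal/mol, is smaller than that of partner A, 17.0 kcal/mol. We can write the balance on the board: the 17.0 kcal/mol of electronic energy to distort partner A, the 9.9 kcal/mol of electronic energy to distort partner B and the electronic interaction energy of -20.9 kcal/mol between them add up to the barrier of 6.0 kcal/mol in electronic energy above the separated molecules at B3LYP-D3(BJ)/def2-SVP in the gas phase.

Where does the step end? The two sides stand apart by a reaction energy of -33.6 kcal/mol at ωB97M-V/def2-TZVP//B3LYP-D3(BJ)/def2-SVP in the gas phase, in electronic energy, between the separate, relaxed molecules of the two sides.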